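Notes to self on the hydrogen shift in `OC1NC=CN1`. What the forecaster could see: the two drawn structures, the bonds that change, the level and the medium. What it could not see: any energy, any length, any bond order of the calculation.

The whole step as drawn is `O[CH:9]1N[CH:4]=[CH:1][NH:3]1>>[H]/[O+]=[C:9]1/N[CH2:4][CH-:1][NH:3]1`. The reactant is a five-membered ring. C9 carries the hydroxyl group, H9 and two ring nitrogens. C4 and C1 share the ring's double bond. H9 moves across: C9-H9 breaks and C4-H9 forms. In the drawn product C4-C1 drops to a single bond, the bond from C9 to the oxygen rises to a double bond, C1 bears a formal negative charge and the oxygen a formal positive one. At the saddle point the reacting atoms form a ring of four atoms.

Now the forecaster's reasoning, kept short. The forecaster pictured the hydrogen travelling with the bond's electron pair, as a hydride moving across the ring. It reasoned that the cationic carbon left behind would be well supported by its two nitrogens and the oxygen. It thought the carbanion at C1 would be poorly stabilised, with nothing nearby to take up the charge. The forecaster concluded that a charge-separated product without any surrounding medium should give the barrier no help from the product side. It also argued that the hydrogen would have to bridge two carbons kept apart by the ring, and that overlap in such a bridge should be poor. From both points the forecaster expected a very costly climb. From the poor product it expected a late transition state. For the geometry it guessed that the breaking bond would be clearly stretched and that the forming bond would already be the shorter of the two.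

On to the calculation, geometry first. The starting point is C9-H9 at 1.11 Å at the reactant end of the path. The optimised saddle point has C4-H9 at 1.52 Å at the transition state. For this forming bond, the forecast of 1.38 Å for C4-H9 is 0.14 Å shorter than the calculated value and counts as a hit. The other contact of H9 comes out as C9-H9 at 1.72 Å. The forecast of 1.42 Å for C9-H9 is 0.30 Å shorter than the calculated value. At the far end of the transfer the structure has C4-H9 at 1.13 Å at the product end of the path.

How far have the bonds come? A convention is needed here: the charges are IAO charges and the bond orders are of Wiberg's kind, in the IAO basis, at B3LYP-D3(BJ)/def2-SVP. For the new bond, C4-H9 has made 51% of its change in bond order at the transition state, and for the old one, C9-H9 has made 60% of its change in bond order. Pooled over both, on average the two forming and breaking bonds stand at 55% of their change in bond order. As to where the saddle point sits, the blind forecast that the transition state would be late does not hold: this is a central transition state. Two of the bonds that only change their computed order show a bond order of 1.37 for C4-C1 at the transition state and a bond order of 1.13 for C9-N3, which is drawn as a single bond on both sides. A look at the moving hydrogen itself: the computed charges give H9 with a charge of 0.10 e at the reactant end of the path and H9 with a charge of -0.08 e at the transition state.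

How many stages? Here the path has a single stage.

Energies at the end. Convention for these: the level is M06-2X/def2-TZVP//B3LYP-D3(BJ)/def2-SVP in the gas phase and the energies are given in electronic energy, unless something else is named; a barrier is counted from the minimum at the reactant end of the path. Across the step the computed balance is a 47.1 kcal/mol reaction energy in electronic energy between the minima at the two ends of the path at M06-2X/def2-TZVP//B3LYP-D3(BJ)/def2-SVP in the gas phase. The climb to the saddle point is a 73.0 kcal/mol barrier in electronic energy above the minimum at the reactant end of the path at M06-2X/def2-TZVP//B3LYP-D3(BJ)/def2-SVP in the gas phase. On the height of that climb, the blind forecast of 64.0 kcal/mol for the barrier in electronic energy above the minimum at the reactant end of the path at M06-2X/def2-TZVP//B3LYP-D3(BJ)/def2-SVP in the gas phase lies 9.0 kcal/mol under the calculated value.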